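`C[Si](C)(C)O[C@@H:8]1[CH2:4][O:3][C:6]1=O`

Notes to self, structures before anything else. The ring carries one substituent: a trimethylsilyloxy group on C8, with its oxygen bonded directly to C8 and its silicon holding three methyl groups. Next to C8 stand the carbonyl carbon C6 and the methylene carbon C4, which has no substituent. The reaction as drawn: `C[Si](C)(C)O[C@@H:8]1[CH2:4][O:3][C:6]1=O>>C[Si](C)(C)O[CH:8]=[C:6]=O.[CH2:4]=[O:3]`.

As drawn, from left to right, this step is a [2+2] cycloreversion of a beta-lactone to a ketene and a carbonyl compound.

The reactant's ring has four atoms: going round, C8, C4, O3, C6, and back to C8. C6 holds the carbonyl oxygen outside the ring and O3 inside it, so the ester group is part of the ring. C8 is the one stereocentre, bearing hydrogen, the silyloxy oxygen, C4 and C6. C4 bears two hydrogens. O3 bears nothing beyond C4 and C6.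

Two bonds break, and they share no atom: C8-C4 and O3-C6. The two remaining ring bonds survive with a new order: C8-C6 rises to a double bond, and C4-O3 rises to a double bond. No bond forms between atoms that were apart, no hydrogen moves, and the silicon-oxygen bond stays as drawn. One molecule gives two. In the ketene `C[Si](C)(C)O[CH:8]=[C:6]=O`, C6 carries two double bonds, one to C8 and one to its carbonyl oxygen, and C8 has lost its stereocentre, now bearing only hydrogen and the silyloxy group beside that double bond. The second product, formaldehyde `[CH2:4]=[O:3]`, has C4 with its two hydrogens and O3 as the carbonyl oxygen.

On geometries from B3LYP-D3(BJ)/def2-SVP throughout: electronic energies in the gas phase, with barriers from the reactant at its lowest located minimum. Between B3LYP-D3(BJ)/def2-SVP and ωB97M-V/def2-TZVP this step's barrier moves by +6.0 kcal/mol: from 53.7 kcal/mol to 59.7 kcal/mol. Among the 161 steps of its class computed alike the median move is +5.4 kcal/mol; between +3.5 kcal/mol and +7.9 kcal/mol lie eight of ten: this step lies inside that span. In eight of ten or more of these steps the class's median, added to the barrier at B3LYP-D3(BJ)/def2-SVP, gave the barrier at ωB97M-V/def2-TZVP to within 2.5 kcal/mol: on a next step of the class computed alike allow for that much. This step's own sum, 59.1 kcal/mol, misses its barrier at ωB97M-V/def2-TZVP by 0.6 kcal/mol: within the allowance.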